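`[N-:7]=[N+:9]=[O:8].CC(=O)OC[C:1]1=[CH:4]CCC1`

Two bonds have to be made here, O8-C1 and N7-C4, and the drawing that holds them is `[N-:7]=[N+:9]=[O:8].CC(=O)OC[C:1]1=[CH:4]CCC1>>CC(=O)OC[C@:1]12CCC[C@H:4]1[N:7]=[N:9][O:8]2`. The step drawn here, read from left to right, is a 1,3-dipolar cycloaddition of nitrous oxide to an alkene. On the left stand two molecules. One is the three-atom chain of nitrous oxide, drawn with a positive N9 in the middle, a negative N7 at one end and O8 at the other. The other is a cyclopentene with a side chain: C1 and C4 are the two alkene carbons, and three methylene groups complete the ring between them. C1 has no hydrogen and carries a methylene group whose oxygen is capped as an acetate ester; C4 carries one hydrogen. On the right stands a single bicyclic molecule. O8-C1 is a new bond, N7-C4 is a new bond, and a ring of five atoms closes: C1, C4, N7, N9 and O8. That ring shares C1-C4 with the carbocycle. C1-C4 drops to a single bond, and O8-N9 drops to a single bond. The drawn charges on N7 and N9 are gone from the right side. C1 now holds the side chain and O8, C4 holds its hydrogen and N7, and both are drawn as stereocentres. The geometries come from B3LYP-D3(BJ)/def2-SVP and stay the same at both levels; the comparison is of electronic energies in the gas phase; reaction energies are differences between the separate, relaxed molecules of the two sides. The reaction energy of this step is -13.3 kcal/mol at B3LYP-D3(BJ)/def2-SVP, -8.3 kcal/mol at B3LYP-D3(BJ)/def2-TZVP: a shift of +5.0 kcal/mol. In this class, with 152 steps counted, the median shift is +4.0 kcal/mol and eight of ten fall between +3.4 kcal/mol and +4.7 kcal/mol; among those counted, this step lies over that span. Given a further step of the class, its reaction energy at B3LYP-D3(BJ)/def2-SVP plus 4.0 kcal/mol stands for the one at B3LYP-D3(BJ)/def2-TZVP; the margin is 0.7 kcal/mol, that span's farthest reach from its median; that margin is on the change of level alone. This step by the rule: -13.3 kcal/mol plus 4.0 kcal/mol comes to -9.3 kcal/mol; the calculation at B3LYP-D3(BJ)/def2-TZVP has -8.3 kcal/mol; the difference, 1.0 kcal/mol, is outside the margin.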